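Looking at `COC(OC)[C:1]1=[CH:2][C@@H:6](C)[N:7]=[N:4][CH2:3]1>>COC(OC)[C:1](/[CH:2]=[CH:6]/C)=[CH2:3].[N:7]#[N:4]`, a forecaster's first thought would be that dinitrogen should leave and take two carbon-nitrogen bonds with it in one motion.

As drawn, from left to right, this step is a retro-Diels-Alder loss of dinitrogen from a 3,6-dihydropyridazine to a diene.

The starting ring has six atoms. C1 and C2 share the carbon-carbon double bond, and N4 and N7 share the nitrogen-nitrogen double bond. C3 links C1 to N4, and C6 links C2 to N7. C6 carries a methyl group and a hydrogen, C3 carries two hydrogens, and C1 carries the dimethoxymethyl group. The bonds C6-N7 and C3-N4 break. In the drawn diene, C1-C3 and C6-C2 are double bonds and C2-C1 is a single bond, while N4 and N7 leave as `N#N`.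

The forecaster reasoned that the step should release a great deal of energy because dinitrogen would be a very stable fragment and the conjugated diene would be stabilised as well. The forecaster argued that the cost would lie mainly in partly breaking two sigma bonds before the new pi bonds could pay it back. Those pi bonds should start to form as soon as the geometry loosened. The forecaster expected the two breaking bonds to differ. The methyl group on C6 should support the developing allylic, radical-like character there better than the hydrogens on C3 would, so C6-N7 should stretch further than C3-N4. The dimethoxymethyl group on C1 was thought to offer little extra help. Both bonds would be clearly stretched at the saddle point. The forecaster concluded that a strongly downhill step should have no late transition state, and that this stretching would put it in the central region.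

Now to the calculation. Energies are given in electronic energy at ωB97M-V/def2-TZVP//B3LYP-D3(BJ)/def2-SVP in the gas phase, unless something else is named, and a barrier is counted from the minimum at the reactant end of the path. How high is the climb? It comes out as an 11.8 kcal/mol barrier in electronic energy above the minimum at the reactant end of the path at ωB97M-V/def2-TZVP//B3LYP-D3(BJ)/def2-SVP in the gas phase. The blind forecast of 27.0 kcal/mol for the barrier in electronic energy above the minimum at the reactant end of the path at ωB97M-V/def2-TZVP//B3LYP-D3(BJ)/def2-SVP in the gas phase lies 15.2 kcal/mol over the calculated value. Past the saddle point comes a -36.0 kcal/mol reaction energy in electronic energy between the minima at the two ends of the path at ωB97M-V/def2-TZVP//B3LYP-D3(BJ)/def2-SVP in the gas phase.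

Back at the saddle point itself, the optimised structure has a single imaginary frequency of 514i cm-1. C6-N7 makes up 50% of the stretching of the two breaking bonds in the imaginary mode, and C3-N4 makes up 50% of the stretching of the two breaking bonds in the imaginary mode. Along the path the bonds change in one stage.

How long are the two breaking bonds at the top? On the side with the methyl group, the optimised structures have C6-N7 at 1.52 Å at the reactant end of the path and C6-N7 at 1.86 Å at the transition state. The forecast of 2.15 Å for C6-N7 is 0.29 Å longer than the calculated value. The methylene end has C3-N4 at 1.51 Å at the reactant end of the path and C3-N4 at 1.78 Å at the transition state. The forecast of 2.00 Å for C3-N4 is 0.22 Å longer than the calculated value. Side by side, C6-N7 at the transition state, 1.86 Å, is longer than C3-N4, 1.78 Å.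

Lengths are one measure, and electrons are another. By bond order is meant the Wiberg bond order in the IAO basis, by charge the IAO charge, at B3LYP-D3(BJ)/def2-SVP. At the saddle point, the breaking bonds stand at a C6-N7 bond order of 0.56 at the transition state and a C3-N4 bond order of 0.63. What has happened to the rest of the ring by then? The carbon frame has a C6-C2 bond order of 1.28, a C1-C3 bond order of 1.24 and a C2-C1 bond order of 1.55. Between the two nitrogens stands an N4-N7 bond order of 2.33. On the nitrogens themselves, the calculation has -0.10 e on N4 at the reactant end of the path and -0.06 e on N4 at the transition state. Its partner carries -0.10 e on N7 at the reactant end of the path and -0.09 e on N7 at the transition state.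

How far along are the bonds at the top of the climb? C6-N7 has covered 40% of the way to its product bond order, and C3-N4 has covered 34% of the way to its product bond order. The two breaking bonds have made 37% of their change in bond order on average. The blind forecast that the transition state would be central does not hold: the saddle point is early.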